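At the reactant end of the path, before any bond has started to change, the two partners are still separate molecules held in one complex, and the step as drawn is `[CH:4]#[N+:9][NH-:7].c1cncc([C:2]#[CH:5])c1>>c1cncc(-[c:2]2[cH:4][n:9][nH:7][cH:5]2)c1`. As drawn, from left to right, this step is a 1,3-dipolar cycloaddition of a nitrile imine to an alkyne.

The nitrile imine is `[CH:4]#[N+:9][NH-:7]`, a chain of three heavy atoms. C4 carries one hydrogen and is joined by a triple bond to N9, which bears a formal positive charge. N9 is joined by a single bond to N7, which carries one hydrogen and bears a formal negative charge. Each end of this chain thus bears a hydrogen and no further group. The alkyne is `c1cncc([C:2]#[CH:5])c1`, and its triple bond joins C2 and C5. C5 is the terminal carbon and carries one hydrogen. C2 carries a pyridine ring, attached through a ring carbon that is separated from the ring nitrogen by one carbon. Among the reacting atoms, C2 alone bears a ring substituent; C4, N7 and C5 each bear a hydrogen, and N9 bears neither hydrogen nor substituent.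

Two new bonds form between the partners. C4-C2 forms between the carbon end of the nitrile imine and the alkyne carbon that carries the pyridine ring. N7-C5 forms between the nitrogen end of the nitrile imine and the terminal alkyne carbon. As drawn, no bond breaks: the atoms of each partner stay connected to one another, and the hydrogens on C4, N7 and C5 stay on those atoms. C4-N9 and C2-C5 are drawn as triple bonds on the left and as ring bonds of a pyrazole on the right. N9-N7 is drawn as a single bond on the left and as a ring bond of the same pyrazole on the right.

The product is `c1cncc(-[c:2]2[cH:4][n:9][nH:7][cH:5]2)c1`. Its pyrazole ring runs from C2 through C4, N9, N7 and C5 back to C2. C2 still carries the pyridine ring, and its two neighbours in the pyrazole, C4 and C5, each carry one hydrogen. N7 keeps its hydrogen, and N9 stands next to it with none. The atoms of the pyridine ring keep their bonds throughout. At the saddle point, the five reacting atoms C4, N9, N7, C5 and C2 form a ring.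

How far a bond has come means the share that it has made of its change in Wiberg bond order between the path's two ends; energies are electronic, at B3LYP-D3(BJ)/def2-SVP, in the gas phase, counted from the complex of the two partners. This step's barrier is 11.8 kcal/mol and its reaction energy -104.4 kcal/mol. The saddle point in numbers: C4-C2 2.35 Å (bond order 0.22) and N7-C5 2.35 Å (bond order 0.23). At the saddle point the two forming bonds have come 17% of their way on the mean; its class, 149 steps computed alike, has a median of 15%, with eight of ten from 13% to 17%: this step lies at the upper edge of that span. These steps split at their median reaction energy, -107.9 kcal/mol: the more downhill half has its saddle points at a median of 14%, the other half at 16%: in this class the two halves do not part clearly; this step is of the less downhill half. Its class beside two others computed alike, in the order of their median reaction energies; each gives that median and the median of how far the bonds have come at the saddle points: this step's own class, 149 steps: -107.9 kcal/mol, 15%; 54 steps of the kind a ring closure of an alpha-diazoimine to a 1,2,3-triazole: -22.4 kcal/mol, 20%; 382 steps of the kind an azide-tetrazole ring closure: +0.9 kcal/mol, 36%. At the more reliable ωB97M-V/def2-TZVP the median reaction energy for the azide-tetrazole ring closure would be about -5 kcal/mol in place of +0.9 kcal/mol, so over half of the steps counted for it are downhill, not uphill.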